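`Br[C:3]([CH:9]=[CH2:8])=[CH2:5].c1coc(C[CH:4]=[O:1])c1`

Bromine sits on C3, an inner carbon of the diene `[CH2:8]=[CH:9][C:3](=[CH2:5])Br`, whose ends are the methylene carbons C5 and C8; the other inner carbon, C9, bears one hydrogen. In the aldehyde `[O:1]=[CH:4]Cc1ccco1` the carbonyl carbon C4 is tied through a methylene group to a furan ring, and O1 is the carbonyl oxygen. As drawn, the step reads `Br[C:3]([CH:9]=[CH2:8])=[CH2:5].c1coc(C[CH:4]=[O:1])c1>>Br[C:3]1=[CH:9][CH2:8][O:1][C@H:4](Cc2ccco2)[CH2:5]1`. As drawn, from left to right, this step is a hetero-Diels-Alder reaction of a diene with a heterodienophile. The new bonds are C5-C4 and C8-O1, and a six-membered ring holding O1 closes. C3-C9 rises to a double bond, while C5-C3, C9-C8 and C4-O1 each drop to a single bond. The transition state is endo, and its reacting atoms form a ring of six atoms.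

From the structures one would expect an aldehyde with no catalyst on its carbonyl to be a reluctant partner for a diene. The forecaster reasoned that this aliphatic aldehyde has no withdrawing group beyond the carbonyl itself. The forecaster judged that the bromine would barely change the reactivity of the diene and that the furan ring would be a spectator. The forecaster concluded that the step should need the barrier of an unactivated thermal reaction. For the reaction energy, the forecaster reasoned that two pi bonds are traded for two sigma bonds. It reasoned that a carbon-oxygen single bond in place of a strong carbon-oxygen double bond should reward less than the all-carbon case. The step should be moderately downhill.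

Energies are given in electronic energy at ωB97M-V/def2-TZVP//B3LYP-D3(BJ)/def2-SVP in the gas phase and a barrier is counted from the separated molecules, unless something else is named. The climb comes out as a 22.4 kcal/mol barrier in electronic energy above the separated molecules at ωB97M-V/def2-TZVP//B3LYP-D3(BJ)/def2-SVP in the gas phase. The blind forecast of 27.0 kcal/mol for the barrier in electronic energy above the separated molecules at ωB97M-V/def2-TZVP//B3LYP-D3(BJ)/def2-SVP in the gas phase came out 4.6 kcal/mol too high. The next kind of energy brings a 24.5 kcal/mol barrier in electronic energy with zero-point energy above the separated molecules at ωB97M-V/def2-TZVP//B3LYP-D3(BJ)/def2-SVP in the gas phase. Enthalpy gives a 23.6 kcal/mol barrier in enthalpy above the separated molecules at ωB97M-V/def2-TZVP//B3LYP-D3(BJ)/def2-SVP in the gas phase. Free energy gives a 37.9 kcal/mol barrier in free energy (harmonic, 1 atm) above the separated molecules at ωB97M-V/def2-TZVP//B3LYP-D3(BJ)/def2-SVP in the gas phase.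

The treatment of low modes after Grimme gives each vibration an entropy between that of a harmonic oscillator and that of a free rotor, closer to the rotor the softer the vibration, while zero-point energy and enthalpy stay harmonic. That treatment gives a 38.9 kcal/mol barrier in free energy (low modes after Grimme, 1 atm) above the separated molecules at ωB97M-V/def2-TZVP//B3LYP-D3(BJ)/def2-SVP in the gas phase. The standard state comes next, with a 36.1 kcal/mol barrier in free energy (harmonic, 1 M) above the separated molecules at ωB97M-V/def2-TZVP//B3LYP-D3(BJ)/def2-SVP in the gas phase and a 37.0 kcal/mol barrier in free energy (low modes after Grimme, 1 M) above the separated molecules at ωB97M-V/def2-TZVP//B3LYP-D3(BJ)/def2-SVP in the gas phase.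

A second starting point brings a 26.2 kcal/mol barrier in electronic energy above the complex of the two partners at ωB97M-V/def2-TZVP//B3LYP-D3(BJ)/def2-SVP in the gas phase. The free-energy counterpart is a 30.5 kcal/mol barrier in free energy (harmonic, 1 atm) above the complex of the two partners at ωB97M-V/def2-TZVP//B3LYP-D3(BJ)/def2-SVP in the gas phase. Counted from the complex of the two partners the barrier in electronic energy at B3LYP-D3(BJ)/def2-SVP in the gas phase is 4.8 kcal/mol higher than counted from the separated molecules. The depth of the complex is no sharp number here: in a double-zeta basis close partners borrow each other's basis functions, and that lowers both the complex and the transition state by a few kcal/mol against the separated molecules.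

The step has a reaction energy of -31.0 kcal/mol in electronic energy between the separate, relaxed molecules of the two sides at ωB97M-V/def2-TZVP//B3LYP-D3(BJ)/def2-SVP in the gas phase. The blind forecast of -22.0 kcal/mol for the reaction energy in electronic energy between the separate, relaxed molecules of the two sides at ωB97M-V/def2-TZVP//B3LYP-D3(BJ)/def2-SVP in the gas phase came out 9.0 kcal/mol too high. The path has a reaction energy of -25.7 kcal/mol in electronic energy between the minima at the two ends of the path at ωB97M-V/def2-TZVP//B3LYP-D3(BJ)/def2-SVP in the gas phase. The same path shows a reaction energy of -24.0 kcal/mol in electronic energy between the minima at the two ends of the path at B3LYP-D3(BJ)/def2-SVP in the gas phase.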